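The ring of atoms in which the bonds change can be read from the drawn reaction: `C1CC1[N+:3](=[CH2:5])[O-:6].N#CC[N:1]=[CH2:7]>>N#CC[N:1]1[O:6][N:3](C2CC2)[CH2:5][CH2:7]1`. The step drawn here, read from left to right, is a 1,3-dipolar cycloaddition of a nitrone to an imine. This way round is one of two ways in which these two partners could add; calculation alone does not settle which way such partners take in an experiment.

The left side holds two separate molecules. The nitrone `[CH2:5]=[N+:3]([O-:6])C1CC1` has N3 as its middle atom, with a formal plus charge; N3 is double-bonded to C5 and singly bonded to O6, which has the formal minus charge. The imine `[CH2:7]=[N:1]CC#N` has its double bond between C7 and N1. The right side holds one neutral molecule, `N#CC[N:1]1[CH2:7][CH2:5][N:3](C2CC2)[O:6]1`, whose five-membered ring runs N1, O6, N3, C5, C7 and back to N1. Two bonds are new: C5-C7 forms between the two carbon ends, and O6-N1 forms between the nitrone oxygen and the imine nitrogen. C5-N3 drops to a single bond, and C7-N1 drops to a single bond. The drawing has no bond that breaks outright; each partner gives up the second bond of its double bond. The formal charges on N3 and O6 are gone on the product side. C5 and C7 are methylene ends, each with two hydrogens. N3 carries a cyclopropyl group and N1 a cyanomethyl group. The transition state is endo, with the cyanomethyl group on N1 pointing to the side of N3, the dipole's middle atom.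

In this class two molecules become one; everything here is at B3LYP-D3(BJ)/def2-SVP in the gas phase, the geometries and harmonic frequencies too; for both reaction energies the reactant side's energy is taken off the product side's: a difference between the separate, relaxed molecules of the two sides; each species counts as an ideal gas at 1 atm, 298.15 K. This step's reaction energy: -0.6 kcal/mol in electronic energy, 15.9 kcal/mol in free energy; the correction is +16.5 kcal/mol. Two molecules end as one, so free motion has turned into vibration: the entropy term alone comes to +13.7 kcal/mol; the remaining +2.8 kcal/mol of the correction comes from zero-point energy and thermal enthalpy. For the 22,021 computed steps of whatever class in which two molecules become one, the largest with 28 non-hydrogen atoms, around a median of +18.1 kcal/mol, four in five of the corrections lie from +16.1 kcal/mol to +19.7 kcal/mol; where no class is known, add 18.1 kcal/mol to the electronic reaction energy and keep a margin of 2.0 kcal/mol. That count is mostly of cycloadditions, though, and a whole class of any kind can lie outside its margin, often at about 15 kcal/mol. Counting this class alone, 73 steps give a median correction of +17.6 kcal/mol, four in five between +17.0 kcal/mol and +18.6 kcal/mol; this step lies under that range. With the class known, add 17.6 kcal/mol to a further step's electronic reaction energy to get the one in free energy, with a margin of 1.0 kcal/mol (how far that range reaches from its median); such a margin covers the correction alone and says nothing of how accurate either reaction energy is. On this step, by the count of molecules alone, -0.6 kcal/mol plus 18.1 kcal/mol gives 17.5 kcal/mol, 1.6 kcal/mol from the computed 15.9 kcal/mol: inside the count's margin of 2.0 kcal/mol. The class's rule on this step: -0.6 kcal/mol plus 17.6 kcal/mol gives 17.0 kcal/mol, 1.1 kcal/mol from the computed 15.9 kcal/mol, outside the class's margin of 1.0 kcal/mol; the nearer estimate is the class's.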